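`FC(F)(F)O/[CH:7]=[CH:8]/[CH2:1][N:6]=[N+:9]=[N-:3]`

N3-C7 forms and N6-C1 breaks in the step `FC(F)(F)O/[CH:7]=[CH:8]/[CH2:1][N:6]=[N+:9]=[N-:3]>>FC(F)(F)O[C@@H:7]([N:3]=[N+:9]=[N-:6])[CH:8]=[CH2:1]`. Read from the two drawings, the azide group leaves the carbon C1 through its atom N6 and arrives through its other end, N3, on C7, the carbon that bears the trifluoromethoxy group. C1-C8 rises to a double bond and C8-C7 drops to a single bond. As drawn, from left to right, this step is a [3,3]-sigmatropic shift of an allylic azide (Winstein rearrangement).

How high is the saddle point of this shift, from which structure is that height counted, and what becomes of the number when the method or the surrounding medium is changed? The barrier of one saddle point can be quoted as several numbers, each correct for what it counts. For the energies that come now, the level is ωB97M-V/def2-TZVP//B3LYP-D3(BJ)/def2-SVP in the gas phase and the energies are given in electronic energy, unless something else is named; a barrier is counted from the reactant at its lowest located minimum. On that footing the calculation places the saddle point at a barrier of 28.1 kcal/mol in electronic energy above the reactant at its lowest located minimum at ωB97M-V/def2-TZVP//B3LYP-D3(BJ)/def2-SVP in the gas phase.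

With one molecule on the reactant side, there are no separated partners to count from. A starting point of another sort is the minimum reached by following the path back from the saddle point. From there the count comes to a barrier of 28.1 kcal/mol in electronic energy above the minimum at the reactant end of the path at ωB97M-V/def2-TZVP//B3LYP-D3(BJ)/def2-SVP in the gas phase.

Now the method, with the optimised structures held as they are. The barrier in electronic energy above the reactant at its lowest located minimum in the gas phase, always with the saddle point and the minima on both sides as optimised at B3LYP-D3(BJ)/def2-SVP, comes to 25.5 kcal/mol at B3LYP-D3(BJ)/def2-SVP, 26.8 kcal/mol at PBE0-D3(BJ)/def2-TZVP, 30.0 kcal/mol at ωB97X-D/6-311+G(d,p) and 28.1 kcal/mol at ωB97M-V/def2-TZVP. The reference for a shift is the level of the geometries themselves. In the calculation, going from B3LYP-D3(BJ)/def2-SVP to PBE0-D3(BJ)/def2-TZVP//B3LYP-D3(BJ)/def2-SVP, in electronic energy in the gas phase, raises the barrier, counted from the reactant at its lowest located minimum, by 1.3 kcal/mol. For the second comparison, going from B3LYP-D3(BJ)/def2-SVP to ωB97X-D/6-311+G(d,p)//B3LYP-D3(BJ)/def2-SVP, in electronic energy in the gas phase, raises the barrier, counted from the reactant at its lowest located minimum, by 4.5 kcal/mol.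

Last comes the surrounding medium, treated by two continuum models for each of two solvents. For the first solvent, going from the gas phase to a conductor-like polarizable continuum model of acetonitrile at B3LYP-D3(BJ)/def2-SVP, in electronic energy, lowers the barrier, counted from the reactant at its lowest located minimum, by 1.6 kcal/mol. Then, going from the gas phase to the SMD (solvation model based on density) continuum model of acetonitrile at B3LYP-D3(BJ)/def2-SVP, in electronic energy, lowers the barrier, counted from the reactant at its lowest located minimum, by 2.1 kcal/mol. The second solvent is treated the same way, and going from the gas phase to a conductor-like polarizable continuum model of toluene at B3LYP-D3(BJ)/def2-SVP, in electronic energy, moves the barrier, counted from the reactant at its lowest located minimum, by 0.8 kcal/mol, which counts as about the same. Then, going from the gas phase to the SMD (solvation model based on density) continuum model of toluene at B3LYP-D3(BJ)/def2-SVP, in electronic energy, lowers the barrier, counted from the reactant at its lowest located minimum, by 1.1 kcal/mol.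

Where does the step lead? The step has a reaction energy of 2.2 kcal/mol in electronic energy between the minima at the two ends of the path at B3LYP-D3(BJ)/def2-SVP in the gas phase. The same step shows a reaction energy of 1.5 kcal/mol in electronic energy between the minima at the two ends of the path at ωB97M-V/def2-TZVP//B3LYP-D3(BJ)/def2-SVP in the gas phase.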